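`COC(OC)/[C:2](=[N:5]\C)[C:6](C)=[N+:7]=[N-:9]>>COC(OC)[c:2]1[n:5](C)[n:9][n:7][c:6]1C`

`CC/[C:2](=[N:5]\C)[C:6](C)=[N+:7]=[N-:9]>>CC[c:2]1[n:5](C)[n:9][n:7][c:6]1C`

Taken from left to right as drawn, the one reaction is a ring closure of an alpha-diazoimine to a 1,2,3-triazole and so is the other.

The dimethoxymethyl member and the ethyl member share one open-chain core on the left: C2 is double-bonded to N5, which carries a methyl group, and single-bonded to C6, which carries a methyl group and the diazo unit of N7 and N9, with a plus charge drawn on N7 and a minus charge on N9. On the right of each stands a triazole, a five-membered ring of two carbons and three nitrogens in a row. N9, the end of the diazo unit, is now bonded to N5, and N5-N9 is the one new bond in each reaction. No bond is drawn as lost outright. N5-C2 and C6-N7 each drop to a single bond, C2-C6 rises to a double bond, and the two drawn charges are gone. The one group that changes sits directly on C2, an atom whose bonds change, and one bond away from N5 and C6, on the left and on the right alike. In the dimethoxymethyl member, C2 carries a carbon bearing one hydrogen and two methoxy groups; in the ethyl member, C2 carries a two-carbon chain.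

Neither the kind of energy nor the medium changes: each number is an electronic reaction energy in the gas phase; both reaction energies are defined alike: the difference between the reactant and the product, each at its lowest located minimum, with the left-hand side subtracted; lower means more negative or less positive, and a lower member is named only where the two differ by more than 1.0 kcal/mol; at neither level is a structure relaxed again: reactants and products stand as optimised at B3LYP-D3(BJ)/def2-SVP. The reaction energies at B3LYP-D3(BJ)/def2-SVP are -28.9 kcal/mol (the dimethoxymethyl member) and -26.0 kcal/mol (the ethyl member); the dimethoxymethyl member's reaction energy is the lower of the two, by 2.9 kcal/mol. Taken at B3LYP-D3(BJ)/def2-TZVP, the reaction energy is -26.0 kcal/mol in the dimethoxymethyl member's case and -23.9 kcal/mol in the ethyl member's; the dimethoxymethyl member's reaction energy is the lower of the two, by 2.1 kcal/mol. The difference, the ethyl member's reaction energy less the dimethoxymethyl member's, is what a formal exchange would cost or give: the ethyl member's reaction forwards together with the dimethoxymethyl member's backwards. From B3LYP-D3(BJ)/def2-SVP to B3LYP-D3(BJ)/def2-TZVP, +2.9 kcal/mol is the shift of the dimethoxymethyl member's reaction energy and +2.1 kcal/mol that of the ethyl member's: the difference goes from +2.9 kcal/mol to +2.1 kcal/mol, a change of 0.8 kcal/mol. Within the class (31 counted pairs from 31 reactions), the median shift of a reaction energy is 2.3 kcal/mol in size, the median change of a difference 0.3 kcal/mol; eight in ten differences change by 0.8 kcal/mol or less; ranking is possible at B3LYP-D3(BJ)/def2-SVP for 23 pairs: at B3LYP-D3(BJ)/def2-TZVP the ranking comes out the same in 23, opposite in none, too close to call in none; this pair is part of that count. For one more pair from the class, the difference at B3LYP-D3(BJ)/def2-SVP is kept as the estimate at B3LYP-D3(BJ)/def2-TZVP, with 0.8 kcal/mol either way covering eight cases out of ten; of the 23 ranked pairs the ranking survives in 23; single reaction energies are shifted at least twice as much, 2.3 kcal/mol against 0.3 kcal/mol in the median; whether either level is right in itself, these counts do not say. In this pair the difference changes by 0.8 kcal/mol, within the rule's 0.8 kcal/mol; and the dimethoxymethyl member keeps the lower reaction energy from B3LYP-D3(BJ)/def2-SVP to B3LYP-D3(BJ)/def2-TZVP.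

How often such an estimate holds was counted on some computed cases of the class; for further cases it may hold less often.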